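Exam question: for the step `CCc1cccc([C:5]#[N+:2][S-:9])c1.Br[C:1]#[CH:7]>>CCc1cccc(-[c:5]2[n:2][s:9][cH:7][c:1]2Br)c1`, how high is the barrier at each of several levels of theory when the structures stay fixed?

Two bonds form, C5-C1 and S9-C7. No bond breaks entirely. C5-N2 and C1-C7, drawn as triple bonds on the left, stand as ring bonds on the right. The chain C5, N2, S9 supplies three atoms of the new ring and the alkyne carbons C1 and C7 supply the other two. C5 carries the ethylphenyl ring, C1 the bromine and C7 its hydrogen. The product holds a five-membered ring of three carbons, one nitrogen and one sulfur.

The step drawn here, read from left to right, is a 1,3-dipolar cycloaddition of a nitrile sulfide to an alkyne.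

The saddle point and the minima on both sides were optimised at B3LYP-D3(BJ)/def2-SVP, and each other level is a single point on those structures. Three things are open. How high is the barrier at each level? What energy separates the two sides of the step? How far does each single point stand from the geometry's own level?

What follows is electronic energy at B3LYP-D3(BJ)/def2-SVP in the gas phase wherever nothing else is named, with each barrier counted from the separated molecules. The geometry's own level places the saddle point at a 7.2 kcal/mol barrier in electronic energy above the separated molecules at B3LYP-D3(BJ)/def2-SVP in the gas phase. The first single point comes out at a 16.2 kcal/mol barrier in electronic energy above the separated molecules at B3LYP/6-31G(d)//B3LYP-D3(BJ)/def2-SVP in the gas phase. The second brings a 16.1 kcal/mol barrier in electronic energy above the separated molecules at B3LYP/def2-SVP//B3LYP-D3(BJ)/def2-SVP in the gas phase. The third brings a 13.3 kcal/mol barrier in electronic energy above the separated molecules at M06-2X/def2-TZVP//B3LYP-D3(BJ)/def2-SVP in the gas phase. The fourth closes the series with a 7.0 kcal/mol barrier in electronic energy above the separated molecules at PBE0-D3(BJ)/def2-SVP//B3LYP-D3(BJ)/def2-SVP in the gas phase.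

Now the two ends of the step. The geometry's own level gives a -82.9 kcal/mol reaction energy in electronic energy between the separate, relaxed molecules of the two sides at B3LYP-D3(BJ)/def2-SVP in the gas phase. The first single point yields a -75.8 kcal/mol reaction energy in electronic energy between the separate, relaxed molecules of the two sides at B3LYP/6-31G(d)//B3LYP-D3(BJ)/def2-SVP in the gas phase. The second yields a -74.0 kcal/mol reaction energy in electronic energy between the separate, relaxed molecules of the two sides at B3LYP/def2-SVP//B3LYP-D3(BJ)/def2-SVP in the gas phase. The third yields a -82.5 kcal/mol reaction energy in electronic energy between the separate, relaxed molecules of the two sides at M06-2X/def2-TZVP//B3LYP-D3(BJ)/def2-SVP in the gas phase. The fourth yields a -92.8 kcal/mol reaction energy in electronic energy between the separate, relaxed molecules of the two sides at PBE0-D3(BJ)/def2-SVP//B3LYP-D3(BJ)/def2-SVP in the gas phase.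

Now the barriers once more, each set against the geometry's own level, in the same order. For the first single point, going from B3LYP-D3(BJ)/def2-SVP to B3LYP/6-31G(d)//B3LYP-D3(BJ)/def2-SVP, in electronic energy in the gas phase, raises the barrier, counted from the separated molecules, by 9.0 kcal/mol. As for the dispersion term, at B3LYP-D3(BJ)/def2-SVP, in electronic energy, the D3(BJ) dispersion term lowers the barrier, counted from the separated molecules, by 9.0 kcal/mol. For the third single point, going from B3LYP-D3(BJ)/def2-SVP to M06-2X/def2-TZVP//B3LYP-D3(BJ)/def2-SVP, in electronic energy in the gas phase, raises the barrier, counted from the separated molecules, by 6.1 kcal/mol. Finally, going from B3LYP-D3(BJ)/def2-SVP to PBE0-D3(BJ)/def2-SVP//B3LYP-D3(BJ)/def2-SVP, in electronic energy in the gas phase, moves the barrier, counted from the separated molecules, by 0.1 kcal/mol, which counts as about the same.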